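Which bonds change in the step below, and how high is its barrier? The reactant `[CH3:9][CH2:8][N+:2](C)(C)[CH-:4][c:5]1cccc(F)c1` has a formally positive nitrogen, N2, bearing two methyl groups, an ethyl group and the carbon C4. C4 carries the formal negative charge, one hydrogen and a fluorophenyl ring, joined through C5, with the fluorine meta to C5. In the ethyl group, C8 is the methylene carbon on N2 and C9 is the methyl carbon, which bears H9. The reaction as drawn is `C[N+:2](C)([CH2:8][CH3:9])[CH-:4][c:5]1cccc(F)c1>>[CH2:9]=[CH2:8].C[N:2](C)[CH2:4][c:5]1cccc(F)c1`. The step drawn here, read from left to right, is an alpha',beta elimination of a free ammonium ylide over five centres, the ylide carbon taking the beta hydrogen, giving an alkene and a tertiary amine. The labels give the bond changes. H9-C9 breaks and H9-C4 forms, joining H9 to the ylide carbon. C8-N2 breaks, and C9-C8 rises to a double bond. The products are ethene, `[CH2:9]=[CH2:8]`, and the amine `C[N:2](C)[CH2:4][c:5]1cccc(F)c1`, in which N2 is neutral and C4 bears two hydrogens, one of them the former H9.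

Measured from the reactant at its lowest located minimum, the two barriers share one level, B3LYP-D3(BJ)/def2-SVP in the gas phase, which also gave geometries and harmonic frequencies; in this class one molecule passes through the saddle point. A barrier with zero-point energy is the electronic barrier plus the change in the energy that vibrations retain at absolute zero. -3.4 kcal/mol: that is the correction of this step, whose barrier is 9.6 kcal/mol in electronic energy and 6.2 kcal/mol with zero-point energy. -3.2 kcal/mol is the median correction over 35 of the class's steps, and -4.0 kcal/mol to -1.6 kcal/mol holds four in five of them; the step told here lies inside that range. A margin of 1.6 kcal/mol around the electronic barrier less 3.2 kcal/mol took in at least four in five of these steps: keep it for a further step. For this step the median correction gives 6.4 kcal/mol, the computed barrier 6.2 kcal/mol: a gap of 0.2 kcal/mol, inside the margin. B3LYP-D3(BJ)/def2-SVP puts this step's electronic barrier too low: on the same geometries ωB97M-V/def2-TZVP gives 19.5 kcal/mol.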